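In the step `C=[C:3]=[C:5]([OH:2])[CH:4]=[C:6]=[NH:9]>>[H]/[N:9]=[C:6](\[OH:2])[CH:4]=[C:5]=[C:3]=C`, the groups at the reacting atoms as drawn are a hydroxyl group on C5, a hydrogen on C4 and a nitrogen carrying its own hydrogen, N9, on C6. A class here gathers steps in which the same bonds change; in this step a carbon-oxygen bond forms, a carbon-oxygen bond breaks, a carbon-carbon single bond becomes a double bond and a carbon-carbon double bond becomes a single bond; its fellow members are steps that start from one molecule, from two public data sets, recomputed here. The class takes in which changing bonds share an atom and leaves out all else in a structure; in size the members go up to 10 non-hydrogen atoms. The reactant is an open chain of five carbons ending in nitrogen, and the hydroxyl group is its only branch. A terminal methylene carbon is double-bonded to C3, and C3 is double-bonded to C5, which makes an allene unit. C5 is joined by a single bond to C4. C4 and N9 are both double-bonded to C6, which makes a ketenimine unit. The C6-O2 bond forms and the O2-C5 bond breaks, and the hydroxyl group passes from C5 to C6. C6-C4 drops to a single bond, and C4-C5 rises to a double bond. At the saddle point O2, C5, C4 and C6 form a ring of four atoms, with C3 and N9 outside it. In the product C6 bears the hydroxyl group, and C5 bears no substituent: C4, C5, C3 and the methylene carbon form an unbroken run of three double bonds. Measured from the minimum at the reactant end of the path, the two barriers share one level, B3LYP-D3(BJ)/def2-SVP in the gas phase, which also gave geometries and harmonic frequencies; in this class one molecule passes through the saddle point. Vibrations keep half a quantum each even at absolute zero: the zero-point energy; its change on the way to the saddle point goes into the barrier. This step's barrier: 53.6 kcal/mol in electronic energy, 51.9 kcal/mol with zero-point energy; the correction is -1.7 kcal/mol. 284 of this class's steps give a median correction of -2.5 kcal/mol; their middle four fifths span -3.2 kcal/mol to -1.6 kcal/mol; the step told here lies inside that range. For a further step of the class: its electronic barrier less 2.5 kcal/mol, margin 0.9 kcal/mol: enough in at least four of five counted steps. The rule's answer for this step is 51.1 kcal/mol, the calculated barrier 51.9 kcal/mol; they part by 0.8 kcal/mol: inside the margin.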